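`C[N:4]1[C:9](=O)[CH2:7][C@@H:8]1C`

Ring first: the drawn four-membered ring of N4, C9, C7 and C8 is where all the bonds change, in `C[N:4]1[C:9](=O)[CH2:7][C@@H:8]1C>>C/[N:4]=[CH:8]/C.O=[C:9]=[CH2:7]`.

A carbon-carbon bond breaks, a carbon-nitrogen bond breaks, a carbon-carbon single bond becomes a double bond and a carbon-nitrogen single bond becomes a double bond: this pattern the step shares with the other members of its class, steps that start from one molecule, all from two public data sets, all recomputed at one level. Membership goes by the changing bonds and by which of them share an atom, not by what else the molecule bears; the largest member has 9 non-hydrogen atoms.

The reactant is a beta-lactam, a cyclic amide: C9 is the carbonyl carbon, bonded to N4 and to the methylene carbon C7, and C8 links C7 back to N4. Outside the ring, N4 bears a methyl group, C9 its carbonyl oxygen, C7 two hydrogens, and C8 one hydrogen and a methyl group; C8 is a stereocentre as drawn. Two bonds break, and they lie across the ring from each other: C8-C7, between the methylene carbon and the methyl-bearing ring carbon, and N4-C9, the amide bond. At the saddle point the reacting atoms form a ring of four atoms. C7-C9 rises to a double bond, and C8-N4 rises to a double bond. Two molecules stand where the ring stood. One is ketene, its C9 now bearing double bonds to both C7 and oxygen. The other is an imine, drawn E, its C8 now bearing one hydrogen, a methyl group and the double bond to N4, and its N4 a methyl group and that double bond.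

In this class one molecule passes through the saddle point; its barriers here are measured from the minimum at the reactant end of the path, at B3LYP-D3(BJ)/def2-SVP, on that level's own geometries and harmonic frequencies, the gas ideal at 1 atm, 298.15 K. A Gibbs free energy of activation adds to the electronic barrier the changes in zero-point energy, thermal enthalpy and, times minus the temperature, entropy. In electronic energy the barrier is 70.8 kcal/mol, in free energy 67.2 kcal/mol: this step's correction comes to -3.6 kcal/mol. One molecule keeps its translation and nearly all its rotation: the entropy term alone comes to -0.4 kcal/mol. Over 77 counted steps of the class: a median correction of -3.5 kcal/mol, -4.7 kcal/mol to -2.2 kcal/mol for four in five; this step's correction lies inside that range. Taking 3.5 kcal/mol off the electronic barrier of each of these steps gave the one in free energy to within 1.3 kcal/mol in at least four cases in five: the margin to keep. On this step the rule predicts 67.3 kcal/mol, the calculation finds 67.2 kcal/mol, 0.1 kcal/mol away, inside the margin.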